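Let's start with what sits on the reacting atoms in `C=[C:4]=[N:7]C.C[CH2:6][CH3:1]>>C[CH:6]=[CH2:1].C=[CH:4][NH:7]C`: a methylene end on C4, a methyl group on N7, and on C6 a methyl group beside C1. In this step, as in every member of its class, a carbon-hydrogen bond forms, a hydrogen-nitrogen bond forms, two carbon-hydrogen bonds break, a carbon-carbon single bond becomes a double bond and a carbon-nitrogen double bond becomes a single bond; the members are steps that start from two molecules, all from a public data set and recomputed here. The class takes in which changing bonds share an atom and leaves out all else in a structure; in size the members go up to 9 non-hydrogen atoms.

What have you got on the left? The first molecule is a ketenimine, `C=[C:4]=[N:7]C`, in which C4 stands between its methylene end and N7, with a double bond on each side. Neither C4 nor N7 bears a hydrogen as drawn. The second molecule is propane, `C[CH2:6][CH3:1]`. C6 is its central carbon, with H6 as one of two hydrogens, and C1 is an end carbon, with H1 as one of three. Which bonds to hydrogen change? C6-H6 breaks and H6-C4 forms. C1-H1 breaks and H1-N7 forms. Which atoms take part at the saddle point? C4, H6, C6, C1, H1 and N7 form a ring of six atoms. And what is new in the products? C6-C1 rises to a double bond in propene. N7-C4 drops to a single bond in an enamine, where C4 now bears the former H6 and N7 bears the former H1.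

B3LYP-D3(BJ)/def2-SVP, gas phase, for energies, geometries and harmonic frequencies alike; in this class two molecules meet at the saddle point, and both barriers count from the separated molecules. Zero-point energy is what a molecule's vibrations keep at absolute zero; a barrier takes in its change from starting point to saddle point. This step's barrier is 44.2 kcal/mol in electronic energy and 41.6 kcal/mol with zero-point energy: a correction of -2.6 kcal/mol. 43 steps of the class are counted: their median correction is -3.1 kcal/mol, and four of five run from -3.8 kcal/mol to -2.5 kcal/mol; this step's correction lies inside that range. Taking 3.1 kcal/mol off the electronic barrier of each of these steps gave the one with zero-point energy to within 0.7 kcal/mol in at least four cases in five: the margin to keep. Checked on this step itself: 41.1 kcal/mol from the rule, 41.6 kcal/mol from the calculation, a distance of 0.5 kcal/mol, inside the margin. With the geometries unchanged, a better level, ωB97M-V/def2-TZVP, gives this step an electronic barrier of 54.0 kcal/mol.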